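The bonds to be made and broken are read off `Clc1ccccc1-[n:3]1[n:7][cH:2][n:6][n:5]1>>Clc1ccccc1[N-:3][N+:7]#[CH:2].[N:6]#[N:5]`: C2-N6 and N3-N5 break, and no pair of atoms that is unbonded in the reactant is bonded in the products. As drawn, from left to right, this step is a loss of dinitrogen from a 2-substituted tetrazole to a nitrile imine. The reactant `Clc1ccccc1-[n:3]1[n:7][cH:2][n:6][n:5]1` is a five-membered ring of four nitrogen atoms and one carbon atom. Its ring runs from N3 to N7, on to C2, on to N6, on to N5, and back to N3. N3 carries the aryl group, a phenyl ring with a chlorine atom on the carbon next to the one bonded to N3. C2 is the one ring carbon and bears a hydrogen atom. The right-hand side holds two molecules. `[N:6]#[N:5]` is dinitrogen, built from N5 and N6, and N5-N6 is drawn there as a triple bond. `[CH:2]#[N+:7][N-:3]c1ccccc1Cl` is an open chain that runs from the aryl group through N3 and N7 to C2, which ends the chain with its hydrogen atom. In this chain C2-N7 is drawn as a triple bond, N3 bears a formal negative charge and N7 a formal positive charge. Both levels are run on one set of geometries, from B3LYP-D3(BJ)/def2-SVP; a reaction energy is the difference between the separate, relaxed molecules of the two sides; the comparison is of electronic energies in the gas phase. From M06-2X/def2-TZVP to ωB97M-V/def2-TZVP this step's reaction energy goes from 14.7 kcal/mol to 18.8 kcal/mol; that is a shift of +4.1 kcal/mol. In this class, with 274 steps counted, the same change of level shifts the reaction energy by +3.6 kcal/mol in the median, by +3.0 kcal/mol to +5.4 kcal/mol in eight of ten; this step, one of those counted, lies inside that span. For a further step in this class, the estimate of the reaction energy at ωB97M-V/def2-TZVP is the value at M06-2X/def2-TZVP plus 3.6 kcal/mol, give or take 1.8 kcal/mol, as far as that span reaches from the median; that margin is on the change of level alone. Worked on this step, 14.7 kcal/mol plus 3.6 kcal/mol makes 18.3 kcal/mol, where ωB97M-V/def2-TZVP gives 18.8 kcal/mol; 0.5 kcal/mol apart, inside the margin.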